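The forecaster saw the structures and the bonds that change. It saw no number of the calculation. The reaction as drawn is `Clc1cccc([C@@H:9]2[CH:1]=[CH:4][CH2:6]2)c1>>Clc1cccc(/[CH:9]=[CH:1]\[CH:4]=[CH2:6])c1`.

On the left stands a four-membered ring that carries a chlorophenyl group on C9. C9 is bonded to C1 and to C6, C1 and C4 share the ring double bond, and C6 is a methylene carbon that closes the ring back to C9. On the right stands an open chain of four carbons, with the aryl group at its C9 end. C9-C6 breaks, C9-C1 rises to a double bond, C4-C6 rises to a double bond, and C1-C4 drops to a single bond. Across C9-C1 the aryl group and the vinyl group are drawn cis.

As drawn, from left to right, this step is an electrocyclic ring opening of a cyclobutene.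

How high should the climb be? The forecaster reasoned that the opening would be concerted and conrotatory. It expected the two end carbons to twist in the same sense while C9-C6 lengthened. It argued that the cis arrangement across C9-C1 would require the aryl group to rotate inward. It judged that inward rotation would be disfavoured because the aryl pi system would interact repulsively with the filled sigma orbital. The barrier was expected to lie above that of the unsubstituted parent opening. The forecaster judged that the remote meta chlorine would leave this picture unchanged.

How far should the ring bond stretch, and what should the transition state look like? The forecaster expected C9-C6 to be stretched past a normal single bond at the transition state and still to be unbroken. It expected the new pi bonds to be partly formed. It reasoned that bond breaking, twisting and pi formation would each have come a like distance. It concluded that the transition state would be central.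

How does the path run in the calculation? The path has a single stage. Its summit carries a single imaginary frequency of 654i cm-1.

Now the stretch of the ring bond. The optimised structures have C9-C6 measuring 1.58 Å at the reactant end of the path and C9-C6 measuring 2.20 Å at the transition state. The forecast of 2.12 Å for C9-C6 was 0.08 Å too short, which counts as a hit.

What do the energies look like? For the energies along this path, what follows is free energy (low modes after Grimme, 1 atm) at ωB97M-V/def2-TZVP on geometries from B3LYP-D3(BJ)/def2-SVP in the gas phase wherever nothing else is named, with each barrier counted from the reactant at its lowest located minimum. The step as a whole comes with a reaction energy of -10.0 kcal/mol in free energy (low modes after Grimme, 1 atm) between the separate, relaxed molecules of the two sides at ωB97M-V/def2-TZVP//B3LYP-D3(BJ)/def2-SVP in the gas phase.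

Does the surrounding medium move the climb? On this question, going from the gas phase to a conductor-like polarizable continuum model of toluene at B3LYP-D3(BJ)/def2-SVP, in electronic energy, moves the barrier, counted from the reactant at its lowest located minimum, by 0.2 kcal/mol, which counts as about the same. A second medium comes next, and going from the gas phase to a conductor-like polarizable continuum model of acetonitrile at B3LYP-D3(BJ)/def2-SVP, in electronic energy, moves the barrier, counted from the reactant at its lowest located minimum, by 0.3 kcal/mol, which counts as about the same.

How high is the barrier across the methods? Keeping the structures of the saddle point and of the minima on both sides as B3LYP-D3(BJ)/def2-SVP gave them, the barrier in free energy (low modes after Grimme, 1 atm) above the reactant at its lowest located minimum in the gas phase is 33.6 kcal/mol at B3LYP-D3(BJ)/def2-SVP, 38.4 kcal/mol at M06-2X/6-31G(d), 39.1 kcal/mol at ωB97X-D/6-311+G(d,p), 40.5 kcal/mol at ωB97X-D/def2-SVP and 37.7 kcal/mol at ωB97M-V/def2-TZVP. The blind forecast of 36.0 kcal/mol for the barrier in free energy (low modes after Grimme, 1 atm) above the reactant at its lowest located minimum at ωB97M-V/def2-TZVP//B3LYP-D3(BJ)/def2-SVP in the gas phase was 1.7 kcal/mol too low, which counts as a hit.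

Where do the electrons and the bonds stand at the top of the climb? The charges are IAO charges and the bond orders are of Wiberg's kind, in the IAO basis, at B3LYP-D3(BJ)/def2-SVP. The carbon bearing the aryl group has -0.10 e on C9 at the reactant end of the path and -0.10 e on C9 at the transition state. Its partner in the ring bond has -0.23 e on C6 at the reactant end of the path and -0.24 e on C6 at the transition state.

And the four bonds that change? The breaking bond and its neighbour at the aryl end show a C9-C6 bond order of 0.55 and a C9-C1 bond order of 1.31. The methylene end of the chain and the central bond show a C4-C6 bond order of 1.35 and a C1-C4 bond order of 1.61. On the scale of its whole change, C9-C6 stands at 46% of its change in bond order. The blind forecast that the transition state would be central holds: the transition state is central.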